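What happens in the step `CC(C)(C)c1ncc[c:5](=[O:8])[nH:3]1.[OH2:1]>>CC(C)(C)c1ncc[c:5]([OH:8])[n:3]1.[OH2:1]`, in which partner A is `CC(C)(C)c1ncc[c:5](=[O:8])[nH:3]1`, which bears N3, C5, H3 and O8, and partner B is `[OH2:1]`, which bears O1 and H1? The answer opens with the frontier orbitals: the calculation places the HOMO of partner A at -6.9 eV at B3LYP-D3(BJ)/ma-def2-SVP (with p functions on hydrogen) and the LUMO of partner A at -1.6 eV at B3LYP-D3(BJ)/ma-def2-SVP (with p functions on hydrogen). Opposite them stand the HOMO of partner B at -8.8 eV at B3LYP-D3(BJ)/ma-def2-SVP (with p functions on hydrogen) and the LUMO of partner B at 1.2 eV at B3LYP-D3(BJ)/ma-def2-SVP (with p functions on hydrogen). Which pairing of filled and empty orbital lies closer? The gap from the HOMO of partner B to the LUMO of partner A at B3LYP-D3(BJ)/ma-def2-SVP (with p functions on hydrogen), 7.3 eV, is smaller than the gap from the HOMO of partner A to the LUMO of partner B at B3LYP-D3(BJ)/ma-def2-SVP (with p functions on hydrogen), 8.1 eV.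

As drawn, from left to right, this step is a tautomerisation by a 1,3-proton shift over one relay molecule. The structures show what must change. H3 sits on the ring atom N3, and the neighbouring ring atom C5 carries O8 as a carbonyl oxygen. The tert-butyl group stands on the other ring carbon bonded to N3. Partner B takes the former H3 on O1 and passes H1 to O8. Two bonds form, H3-O1 and O8-H1, and two break, H3-N3 and O1-H1. C5-O8 drops to a single bond.

Does the path pass through an intermediate? How long are the four bonds at the saddle point? The path runs in one stage, and the saddle point carries a single imaginary frequency of 1431i cm-1. The optimised structure has lengths of 1.16 Å for H3-O1 and 1.29 Å for O8-H1 and 1.37 Å for H3-N3 and 1.16 Å for O1-H1 at the transition state.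

The charges are IAO charges and the bond orders are of Wiberg's kind, in the IAO basis, at B3LYP-D3(BJ)/ma-def2-SVP (with p functions on hydrogen). How far has each bond come? For the transfer of H3, H3-N3 has covered 59% of the way to its product bond order at the transition state, and H3-O1 has covered 60% of the way to its product bond order. For the transfer of H1, O8-H1 has covered 44% of the way to its product bond order, and O1-H1 has covered 43% of the way to its product bond order. Along the path O8-H1 and O1-H1 change together. Across the two transfers, at the transition state, H3-N3 is further along than O8-H1. Where between reactant and product does this saddle point lie? The four forming and breaking bonds have made 51% of their change in bond order on average at the transition state, and the transition state is central. Which partner gives electrons on the way there? Partner B has given up 0.08 e of charge at the transition state, and partner A has taken up 0.08 e of charge at the transition state.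

With the structure settled, the energy comes next. Unless something else is named, an energy here is an electronic energy at ωB97M-V/def2-TZVP on geometries from B3LYP-D3(BJ)/ma-def2-SVP (with p functions on hydrogen) in a conductor-like polarizable continuum model of water, and a barrier is counted from the separated molecules; the geometries were optimised in that medium too. How high is the step? The calculation gives a barrier above the separated molecules, in electronic energy at ωB97M-V/def2-TZVP//B3LYP-D3(BJ)/ma-def2-SVP (with p functions on hydrogen) in a conductor-like polarizable continuum model of water that comes to 11.3 kcal/mol. What does it cost to bend each partner into shape? The electronic distortion energy of partner A at B3LYP-D3(BJ)/ma-def2-SVP (with p functions on hydrogen) in a conductor-like polarizable continuum model of water, 37.8 kcal/mol, is larger than that of partner B, 14.9 kcal/mol. And how do these costs meet the interaction between the two partners? The 37.8 kcal/mol of electronic energy to distort partner A, the 14.9 kcal/mol of electronic energy to distort partner B and the electronic interaction energy of -42.2 kcal/mol between them add up to the barrier of 10.5 kcal/mol in electronic energy above the separated molecules at B3LYP-D3(BJ)/ma-def2-SVP (with p functions on hydrogen) in a conductor-like polarizable continuum model of water. Where does the step end? The calculation closes it with a reaction energy between the separate, relaxed molecules of the two sides, in electronic energy at ωB97M-V/def2-TZVP//B3LYP-D3(BJ)/ma-def2-SVP (with p functions on hydrogen) in a conductor-like polarizable continuum model of water that comes to 5.4 kcal/mol.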